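`COC(=O)[N-:4]/[N+:7](C)=[N:6]/C.N#C[C:3](C#N)=[CH2:9]>>COC(=O)[N:4]1[N:7](C)[N:6](C)[CH2:9][C:3]1(C#N)C#N`

`C/[N:6]=[N+:7](\C)[N-:4]C(=O)C(F)(F)F.N#C[C:3](C#N)=[CH2:9]>>C[N:6]1[N:7](C)[N:4](C(=O)C(F)(F)F)[C:3](C#N)(C#N)[CH2:9]1`

Read from left to right, both reactions drawn here are of one class: each is a 1,3-dipolar cycloaddition of an azimine to an alkene.

The single change between the two structures lies on N4: the methoxycarbonyl member carries a methoxycarbonyl group there, the trifluoroacetyl member a trifluoroacetyl group. Everything else in the two drawings is identical. Each azimine is an open chain of three nitrogen atoms. N4, which bears the varied group, is drawn with a formal negative charge; the central N7 carries a methyl group and a formal positive charge; N6, the other terminal atom, carries a methyl group and is joined to N7 by a double bond. The alkene is the same molecule in both members: C3 carries two cyano groups, and C9 is an unsubstituted methylene end, joined to C3 by a double bond. In both members two bonds form, N6-C9 and N4-C3. No bond breaks: N6-N7 drops to a single bond, and C9-C3 drops to a single bond. The varied group stands directly on N4, an atom that takes up one of the new bonds, and its carbonyl carbon is the atom attached to N4. Each product is a neutral, saturated five-membered ring of three nitrogen atoms and two carbon atoms. Around that ring the sequence runs N4, N7, N6, C9, C3; N4 retains the varied group, N7 and N6 retain their methyl groups, and C3 retains both cyano groups.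

Gaps of 1.0 kcal/mol or less are left uncalled; every barrier below is an electronic energy in the gas phase; the geometries come from B3LYP-D3(BJ)/def2-SVP for both levels; either member's barrier starts from the separated molecules.

At M06-2X/def2-TZVP the calculation gives 3.1 kcal/mol for the methoxycarbonyl member and 10.1 kcal/mol for the trifluoroacetyl member; between the two lies a gap of 7.0 kcal/mol, the methoxycarbonyl member being the lower.

The methoxycarbonyl member's barrier stands at 2.5 kcal/mol and the trifluoroacetyl member's at 9.9 kcal/mol at ωB97M-V/def2-TZVP, a gap of 7.4 kcal/mol with the methoxycarbonyl member as the lower.

With the change of level the methoxycarbonyl member's barrier moves by -0.6 kcal/mol and the trifluoroacetyl member's by -0.2 kcal/mol; the trifluoroacetyl member's barrier less the methoxycarbonyl member's makes a gap of +7.0 kcal/mol before the change and of +7.4 kcal/mol after, a move of 0.4 kcal/mol.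

With 210 pairs of 168 reactions of this class counted, the sizes of the moves have these medians: 0.5 kcal/mol for a barrier, 0.2 kcal/mol for a gap; for eight of ten gaps the move is 0.5 kcal/mol or less; of the 139 pairs whose gap is called at M06-2X/def2-TZVP, the order at ωB97M-V/def2-TZVP is the same in 128, the reverse in none and too close to call in 11; this pair is among those counted.

For a further pair of this class, the gap at M06-2X/def2-TZVP stands for the gap at ωB97M-V/def2-TZVP, give or take 0.5 kcal/mol in eight cases of ten; a single barrier is another matter: its median move, 0.5 kcal/mol, is at least twice the gap's, 0.2 kcal/mol; the 0.5 kcal/mol comes from the spread of the gaps' moves and says nothing of the error of either level.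

Here the gap moves by 0.4 kcal/mol, which is within the allowance of 0.5 kcal/mol; the order of the two holds, with the methoxycarbonyl member the lower at M06-2X/def2-TZVP as at ωB97M-V/def2-TZVP.

How often such an estimate holds was counted on some computed cases of the class; for further cases it may hold less often.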